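Bonds to make and break in `C[C:5](=[S:4])[O:2][c:6]1ccc(Cl)cc1>>C[C:5]([S:4][c:6]1ccc(Cl)cc1)=[O:2]`: C6-S4 has to form and C6-O2 has to break. As drawn, from left to right, this step is a 1,3 shift of an aryl group from oxygen to sulfur in O-aryl thiono compounds.

Reading the drawing, for later me. On the left, C5 carries a methyl group, a double bond to S4 and a single bond to O2, and O2 links C5 to the ring carbon C6. The ring has a chlorine para to C6. On the right, S4 links C5 to C6, and O2 is attached to C5 alone. O2-C5 rises to a double bond. C5-S4 drops to a single bond. The atoms whose bonds change are O2, C5, S4 and C6. The methyl group and the chlorine are drawn alike on both sides. The same atoms stand left and right, so reactant and product are isomers, and no atom on either side carries a formal charge.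

The saddle point and the minima on both sides were optimised at B3LYP-D3(BJ)/def2-SVP. Every other level here is a single point on those geometries. Open questions: how high is the saddle point above the reactant? How far apart do the numbers lie from level to level? And what does the reaction energy come to at each of them? I take the levels one basis set after another, and on the last basis set one functional after the other.

The setting, unless another is named: electronic energy, B3LYP-D3(BJ)/def2-SVP, the gas phase, with a barrier measured from the reactant at its lowest located minimum. For the climb to the saddle point, the calculation gives a barrier that comes to 42.0 kcal/mol in electronic energy above the reactant at its lowest located minimum at B3LYP-D3(BJ)/def2-SVP in the gas phase. The next basis set brings a barrier that comes to 40.0 kcal/mol in electronic energy above the reactant at its lowest located minimum at B3LYP-D3(BJ)/def2-TZVP//B3LYP-D3(BJ)/def2-SVP in the gas phase. Another basis set brings a barrier that comes to 41.4 kcal/mol in electronic energy above the reactant at its lowest located minimum at B3LYP-D3(BJ)/6-31G(d)//B3LYP-D3(BJ)/def2-SVP in the gas phase. The remaining single point has a barrier that comes to 41.8 kcal/mol in electronic energy above the reactant at its lowest located minimum at B3LYP/6-31G(d)//B3LYP-D3(BJ)/def2-SVP in the gas phase.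

Now the two ends of the path, in the same order. The calculation puts the pair at a reaction energy of -11.3 kcal/mol in electronic energy between the reactant and the product, each at its lowest located minimum at B3LYP-D3(BJ)/def2-SVP in the gas phase. The next single point has a reaction energy of -13.6 kcal/mol in electronic energy between the reactant and the product, each at its lowest located minimum at B3LYP-D3(BJ)/def2-TZVP//B3LYP-D3(BJ)/def2-SVP in the gas phase. Then comes a reaction energy of -10.7 kcal/mol in electronic energy between the reactant and the product, each at its lowest located minimum at B3LYP-D3(BJ)/6-31G(d)//B3LYP-D3(BJ)/def2-SVP in the gas phase. The remaining one has a reaction energy of -10.2 kcal/mol in electronic energy between the reactant and the product, each at its lowest located minimum at B3LYP/6-31G(d)//B3LYP-D3(BJ)/def2-SVP in the gas phase.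

Back to the saddle point, each single point set against the level of the geometries. Going from B3LYP-D3(BJ)/def2-SVP to B3LYP-D3(BJ)/def2-TZVP//B3LYP-D3(BJ)/def2-SVP, in electronic energy in the gas phase, lowers the barrier, counted from the reactant at its lowest located minimum, by 2.0 kcal/mol. Next, going from B3LYP-D3(BJ)/def2-SVP to B3LYP-D3(BJ)/6-31G(d)//B3LYP-D3(BJ)/def2-SVP, in electronic energy in the gas phase, moves the barrier, counted from the reactant at its lowest located minimum, by 0.6 kcal/mol: the two values count as about the same. And for the remaining one, going from B3LYP-D3(BJ)/def2-SVP to B3LYP/6-31G(d)//B3LYP-D3(BJ)/def2-SVP, in electronic energy in the gas phase, moves the barrier, counted from the reactant at its lowest located minimum, by 0.2 kcal/mol: the two values count as about the same.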